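Which bonds have to change when `C[O:8][C:4][CH2:6]c1cccnc1>>C[O:8]/[CH:4]=[CH:6]/c1cccnc1` is read from left to right, and what sits at the reacting atoms?

H6-C6 has to break and H6-C4 has to form: one bond made and one broken, both to the same hydrogen, H6.

As drawn, from left to right, this step is a 1,2-shift of hydrogen in a singlet carbene.

Take the left-hand molecule, `C[O:8][C:4][CH2:6]c1cccnc1`, piece by piece. C4 is the carbene carbon. As drawn, it has two neighbours, O8 and C6, and it carries no hydrogen. O8 carries a methyl group, and C4 therefore bears a methoxy group. C6 is a methylene carbon, with two hydrogens: the named H6 and one unlabelled partner. Its remaining bond goes to a pyridine ring. That ring has six atoms, five carbons and one nitrogen, and one ring carbon stands between the nitrogen and the ring atom that carries the side chain. The hydrogen that has to shift therefore starts on the carbon next to the carbene centre, and the ring stands on that same carbon.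

Neither the methyl group nor the ring takes part in the bond changes as drawn: every bond inside them looks the same on both sides of the arrow. Neither side carries a formal charge, and both sides hold the same atoms. O8-C4 is drawn as a single bond in both structures.

The right-hand molecule, `C[O:8]/[CH:4]=[CH:6]/c1cccnc1`, is an enol ether. What is new in it is the double bond: C6-C4 rises to a double bond. C4 now bears the former H6, O8 and C6, while C6 bears the ring and its one remaining hydrogen. As drawn, the methoxy group and the ring stand on opposite sides of that double bond.

Counted from the reactant at its lowest located minimum; in this class one molecule passes through the saddle point; all at B3LYP-D3(BJ)/def2-SVP in the gas phase, the geometries and harmonic frequencies too. Vibrations keep half a quantum each even at absolute zero: the zero-point energy; its change on the way to the saddle point goes into the barrier. The barrier goes from 18.6 kcal/mol in electronic energy to 16.8 kcal/mol with zero-point energy: by -1.8 kcal/mol. 117 reactions counted for the class: a median correction of -2.0 kcal/mol, four in five between -2.6 kcal/mol and -1.6 kcal/mol. What to try on a further reaction of the class: take off 2.0 kcal/mol, allow a margin of 0.6 kcal/mol; at least four cases in five stayed inside that. Here: 16.6 kcal/mol with the median correction, 16.8 kcal/mol by the calculation: 0.2 kcal/mol apart, inside the margin.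

How often such an estimate holds was counted on some computed cases of the class; for further cases it may hold less often.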